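Let us start with what is on the board: `O=[C:6]=[C:2](F)F.COC(=O)OC[C:7]#[CH:5]>>COC(=O)OC[C:7]1=[CH:5][C:2](F)(F)[C:6]1=O`. On the left, C2 carries two fluorines and is double-bonded to C6, the carbon that holds the ketene oxygen. On the alkyne, C5 is the end carbon and carries one hydrogen, while C7 carries a methylene group, and that methylene is joined through an oxygen to a methyl carbonate. So the fluorines sit on one reacting carbon of the ketene, the oxygen sits on the other, and the carbonate chain stands one atom away from C7.

Reading across the arrow, two bonds form, C2-C5 and C6-C7, and a ring of four carbons closes. C2-C6 is drawn double on the left and single on the right; C7-C5 is drawn triple on the left and double on the right. The step drawn here, read from left to right, is a [2+2] cycloaddition of a ketene with an alkyne to a cyclobutenone.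

We take one set of structures: the saddle point and the minima on both sides are optimised at B3LYP-D3(BJ)/def2-SVP, and every other level is a single point on those geometries. How high does the saddle point stand at the geometry's own level? What do the other levels give for that same saddle point, and how far does each stand from the number we start with?

Unless the sentence names something else, read every energy as electronic energy at B3LYP-D3(BJ)/def2-SVP in the gas phase and every barrier as measured from the separated molecules. The calculation finds a 4.7 kcal/mol barrier at B3LYP-D3(BJ)/def2-SVP in the gas phase, in electronic energy, above the separated molecules. Next on the board, a single point at the second level gives a 2.9 kcal/mol barrier at PBE0-D3(BJ)/def2-SVP//B3LYP-D3(BJ)/def2-SVP in the gas phase, in electronic energy, above the separated molecules. The third level brings an 8.3 kcal/mol barrier at ωB97X-D/def2-SVP//B3LYP-D3(BJ)/def2-SVP in the gas phase, in electronic energy, above the separated molecules.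

Now the other end of the path. How far does `COC(=O)OCC1=CC(F)(F)C1=O` lie from the separated reactants? The geometry's own level gives a reaction energy of -74.5 kcal/mol at B3LYP-D3(BJ)/def2-SVP in the gas phase, in electronic energy, between the separate, relaxed molecules of the two sides. The second level assigns a reaction energy of -84.0 kcal/mol at PBE0-D3(BJ)/def2-SVP//B3LYP-D3(BJ)/def2-SVP in the gas phase, in electronic energy, between the separate, relaxed molecules of the two sides. For the third level we write down a reaction energy of -80.4 kcal/mol at ωB97X-D/def2-SVP//B3LYP-D3(BJ)/def2-SVP in the gas phase, in electronic energy, between the separate, relaxed molecules of the two sides.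

Back to the saddle point, and to the distance between the columns on our board. How far from the geometry's own level does each barrier stand? In the calculation, with B3LYP-D3(BJ)/def2-SVP as the reference, PBE0-D3(BJ)/def2-SVP//B3LYP-D3(BJ)/def2-SVP gives a barrier, counted from the separated molecules, that is 1.8 kcal/mol lower, in electronic energy in the gas phase. Taking the third level in the same order, with B3LYP-D3(BJ)/def2-SVP as the reference, ωB97X-D/def2-SVP//B3LYP-D3(BJ)/def2-SVP gives a barrier, counted from the separated molecules, that is 3.6 kcal/mol higher, in electronic energy in the gas phase.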